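Study notes, drawing first: in `C[C:6]#[N+:7][N-:3]/[CH:10]=[C:9](/F)[CH3:5]>>C/[CH:6]=[N:7]/[N:3]=[CH:10]\[C:9](F)=[CH2:5]`, C6 carries a methyl group and is triple-bonded to N7, N7 bears the formal plus charge, N3 the formal minus charge, and C9 carries fluorine and the methyl carbon C5, which holds H5.

The step drawn here, read from left to right, is a [1,6] shift of hydrogen from a methyl group, cis to the dipole on the far carbon of the vinyl group, to the nitrile carbon of an N-vinyl nitrile imine, giving an azine. This shift is one of two rival steps of this nitrile imine, and this calculation does not show it to beat the other, ring closure to a 4H-pyrazole.

The chain of the reactant runs from C6 through N7 and N3 to the vinyl carbons C10 and C9. H5 passes from C5 to C6: H5-C5 breaks and H5-C6 forms in the same step. C6 then carries the former H5, with N7-C6 drawn double in the product and triple in the reactant. C10-N3 rises to a double bond. C9-C10 drops to a single bond. C5-C9 rises to a double bond, and C5 becomes a methylene end. The product is drawn with no formal charges.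

Each barrier stands above the reactant at its lowest located minimum; every barrier here is an electronic energy at B3LYP-D3(BJ)/def2-SVP; every structure stays as optimised in the gas phase; a solvent model changes the energy alone. For this step the calculation gives a barrier of 25.0 kcal/mol in the gas phase and of 24.8 kcal/mol in a conductor-like polarizable continuum model of toluene: a change of -0.2 kcal/mol. Across the 99 steps counted in this class, eight of ten shifts lie from -0.5 kcal/mol to -0.1 kcal/mol, around a median of -0.3 kcal/mol; this step is one of the counted; it lies within that span. For a further step that belongs to this class, take 0.3 kcal/mol off its barrier in the gas phase to estimate the one in the conductor-like model of toluene; the margin that goes with the estimate is 0.2 kcal/mol (so far does the span reach from its median); no error of a continuum model is in that margin, only the spread of the shift; the margin of this class is larger than half of its median shift (0.2 kcal/mol against 0.3 kcal/mol): in eight of ten counted steps the barrier shifts the same way, by -0.5 kcal/mol at one end and -0.1 kcal/mol at the other, so the class gives the direction and not the size. For the step at hand, 25.0 kcal/mol less 0.3 kcal/mol gives 24.7 kcal/mol; the barrier computed in the conductor-like model of toluene is 24.8 kcal/mol, so that 0.1 kcal/mol lies between the two, inside the margin; had nothing been taken off, 0.2 kcal/mol would lie between the two.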